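`Cl/[CH:3]=[CH:6]/[CH:5]=[CH2:1].COc1ccccc1[CH:2]=[O:9]`

The bonds we have to make are C1-C2 and C3-O9, and to see them we write the whole step out: `Cl/[CH:3]=[CH:6]/[CH:5]=[CH2:1].COc1ccccc1[CH:2]=[O:9]>>COc1ccccc1[C@@H:2]1[CH2:1][CH:5]=[CH:6][C@@H:3](Cl)[O:9]1`. Among the changes we can read off the drawing, C2-O9 drops to a single bond, C1-C5 drops to a single bond, C6-C3 drops to a single bond, and C5-C6 rises to a double bond. As drawn, from left to right, this step is a hetero-Diels-Alder reaction of a diene with a heterodienophile.

Let us walk around the drawing once. C1 is the methylene end of the chain, C3 carries the chlorine, and C2 carries the benzene ring with its methoxy group. In the product, C2, C1, C5, C6, C3 and O9 make up a six-membered ring.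

In the calculation, the reacting atoms at the saddle point form a ring of six atoms, and the shape is exo. The saddle point and the minima on both sides were optimised at B3LYP-D3(BJ)/def2-SVP. Every other level on our board is a single point on those geometries.

That leaves us with plain questions. What happens to the barrier of this one saddle point when we change the level? And what does the reaction energy come to at each level? For the numbers on this board, unless something else is named, an energy here is an electronic energy at B3LYP-D3(BJ)/def2-SVP in the gas phase and a barrier is counted from the separated molecules.

What does the dispersion term do here? At B3LYP-D3(BJ)/def2-SVP, in electronic energy, the D3(BJ) dispersion term lowers the barrier, counted from the separated molecules, by 9.5 kcal/mol. And if we change the basis set and keep the rest of the level? With B3LYP-D3(BJ)/def2-SVP as the reference, B3LYP-D3(BJ)/6-31G(d)//B3LYP-D3(BJ)/def2-SVP moves the barrier, counted from the separated molecules, by no more than 0.4 kcal/mol, in electronic energy in the gas phase: the two values count as about the same. Now we turn to the two levels with another functional and another basis set, taking them one at a time. With B3LYP-D3(BJ)/def2-SVP as the reference, M06-2X/def2-TZVP//B3LYP-D3(BJ)/def2-SVP gives a barrier, counted from the separated molecules, that is 4.5 kcal/mol higher, in electronic energy in the gas phase. And for the remaining level, with B3LYP-D3(BJ)/def2-SVP as the reference, PBE0-D3(BJ)/def2-TZVP//B3LYP-D3(BJ)/def2-SVP moves the barrier, counted from the separated molecules, by no more than 0.2 kcal/mol, in electronic energy in the gas phase: the two values count as about the same.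

Now we write up the barriers themselves, keeping the levels in the same order. In the calculation, one set of structures, the saddle point and the minima on both sides as optimised at B3LYP-D3(BJ)/def2-SVP, gives a barrier in electronic energy above the separated molecules in the gas phase of 21.0 kcal/mol at B3LYP-D3(BJ)/def2-SVP, 30.5 kcal/mol at B3LYP/def2-SVP, 20.6 kcal/mol at B3LYP-D3(BJ)/6-31G(d), 25.5 kcal/mol at M06-2X/def2-TZVP and 21.2 kcal/mol at PBE0-D3(BJ)/def2-TZVP.

Now the reaction energies, level by level. The geometry's own level gives a reaction energy that comes to -28.6 kcal/mol between the separate, relaxed molecules of the two sides, in electronic energy at B3LYP-D3(BJ)/def2-SVP in the gas phase. Next on the board comes a reaction energy that comes to -20.8 kcal/mol between the separate, relaxed molecules of the two sides, in electronic energy at B3LYP/def2-SVP//B3LYP-D3(BJ)/def2-SVP in the gas phase. Beside it we write a reaction energy that comes to -28.6 kcal/mol between the separate, relaxed molecules of the two sides, in electronic energy at B3LYP-D3(BJ)/6-31G(d)//B3LYP-D3(BJ)/def2-SVP in the gas phase. Then comes a reaction energy that comes to -29.4 kcal/mol between the separate, relaxed molecules of the two sides, in electronic energy at M06-2X/def2-TZVP//B3LYP-D3(BJ)/def2-SVP in the gas phase. The list closes with a reaction energy that comes to -31.3 kcal/mol between the separate, relaxed molecules of the two sides, in electronic energy at PBE0-D3(BJ)/def2-TZVP//B3LYP-D3(BJ)/def2-SVP in the gas phase.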